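The bonds to be made in `CC(=O)/[CH:5]=[N+:3](/C)[O-:9].CC(=O)N(C)[CH:2]=[CH2:8]>>CC(=O)N(C)[C@@H:2]1[C@@H:5](C(C)=O)[N:3](C)[O:9][CH2:8]1` are C5-C2 and O9-C8. None has to break outright: C5-N3 drops to a single bond, and so does C2-C8. On the left, C5 carries an acetyl group and is double-bonded to N3, which bears a methyl group, a positive formal charge and O9 with its negative formal charge. In the partner, C2 bears the nitrogen of an amide group and C8 is the methylene end of the double bond. The product holds a five-membered ring of C2, C5, N3, O9 and C8, with both formal charges gone.

The step drawn here, read from left to right, is a 1,3-dipolar cycloaddition of a nitrone to an alkene.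

Where was the geometry found? The saddle point and the minima on both sides were optimised at B3LYP-D3(BJ)/def2-SVP in gas phase. At that saddle point the reacting atoms form a ring of five atoms. Its shape is endo and s-cis, the oxygen of the carbonyl group on C5 lying on the same side of its bond to C5 as the double bond C5-N3. Every other level here is a single point on those geometries.

How high is the saddle point at the geometry's own level? Unless something else is named, an energy here is an electronic energy at B3LYP-D3(BJ)/def2-SVP in the gas phase and a barrier is counted from the separated molecules. The calculation finds a barrier that comes to 15.8 kcal/mol in electronic energy above the separated molecules at B3LYP-D3(BJ)/def2-SVP in the gas phase.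

What number does each other level give for the same structures? Take the basis set to begin with: the level with the other basis set yields a barrier that comes to 15.1 kcal/mol in electronic energy above the separated molecules at B3LYP-D3(BJ)/6-31G(d)//B3LYP-D3(BJ)/def2-SVP in the gas phase. A second functional on the geometry's basis set comes next, and it yields a barrier that comes to 17.2 kcal/mol in electronic energy above the separated molecules at ωB97X-D/def2-SVP//B3LYP-D3(BJ)/def2-SVP in the gas phase. A third level changes both functional and basis set, and this one gives a barrier that comes to 19.4 kcal/mol in electronic energy above the separated molecules at ωB97M-V/def2-TZVP//B3LYP-D3(BJ)/def2-SVP in the gas phase.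

What of the two ends of the path? The geometry's own level has a reaction energy of -21.8 kcal/mol in electronic energy between the separate, relaxed molecules of the two sides at B3LYP-D3(BJ)/def2-SVP in the gas phase. The level with the other basis set has a reaction energy of -23.7 kcal/mol in electronic energy between the separate, relaxed molecules of the two sides at B3LYP-D3(BJ)/6-31G(d)//B3LYP-D3(BJ)/def2-SVP in the gas phase. The second functional has a reaction energy of -30.0 kcal/mol in electronic energy between the separate, relaxed molecules of the two sides at ωB97X-D/def2-SVP//B3LYP-D3(BJ)/def2-SVP in the gas phase. The third level has a reaction energy of -27.8 kcal/mol in electronic energy between the separate, relaxed molecules of the two sides at ωB97M-V/def2-TZVP//B3LYP-D3(BJ)/def2-SVP in the gas phase.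

By how much does each barrier differ from the one at the geometry's own level? For the level with the other basis set, going from B3LYP-D3(BJ)/def2-SVP to B3LYP-D3(BJ)/6-31G(d)//B3LYP-D3(BJ)/def2-SVP, in electronic energy in the gas phase, moves the barrier, counted from the separated molecules, by 0.7 kcal/mol: the two values count as about the same. For the second functional on the shared basis set, going from B3LYP-D3(BJ)/def2-SVP to ωB97X-D/def2-SVP//B3LYP-D3(BJ)/def2-SVP, in electronic energy in the gas phase, raises the barrier, counted from the separated molecules, by 1.4 kcal/mol. And for the third level, going from B3LYP-D3(BJ)/def2-SVP to ωB97M-V/def2-TZVP//B3LYP-D3(BJ)/def2-SVP, in electronic energy in the gas phase, raises the barrier, counted from the separated molecules, by 3.6 kcal/mol.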